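You asked what stands in the way when these rings turn, and the answer begins with their neighbours, which `CN1CCN(Cc2[c:1]([CH3:5])[n:10](-[c:12]3[c:3]([Cl:8])cc(Cl)c[cH:6]3)[c:2](-[c:7]3ccc(F)c[cH:4]3)[cH:9]2)CC1`, case A, and `O=C(NN1CCCCC1)c1[n:14]([CH3:19])[c:20](-[c:15]2[cH:17]cc(Cl)c[c:18]2[Cl:22])[c:16](-[c:24]2c(Cl)cc(Cl)c[cH:21]2)[n:23]1`, case B, carry as the same set. Next to the axis of case A, C1 bears a methyl group, C2 bears an aryl ring, C3 bears a chlorine and C6 bears a hydrogen. Next to the axis of case B, C18 bears a chlorine, C17 bears a hydrogen, N14 bears a methyl group and C16 bears an aryl ring. Read each drawing as a five-membered aromatic ring joined by a single bond to a benzene ring, and note that each benzene ring carries a second chlorine pointing away from the turning bond. In each the step is a biaryl-type turn through the plane. The difference at the moving part lies on the five-membered side: case A is a pyrrole whose ring nitrogen N10 holds the turning bond, while case B is an imidazole whose ring carbon C20 holds it. Behind both geometries and energies stands a neural network potential, OrbMol v2.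

Now follow case A over the top, edge by edge. In the flat form of case A C1 lines up with C6, and C2 with C3. At the start the twist of one ring against the other of case A is about 80°, at the saddle point 14°, at the end about 70°. Both edges have to get by at once. Where C1 of case A passes C6, H5···H6 closes to 1.92 Å at the transition state. At the saddle point, where C2 of case A meets C3, C7···Cl8 is down to 2.86 Å. The frame gives way as well, and you can read that in a bond and an angle. N10-C12 of case A moves from 1.42 Å through 1.44 Å at the saddle to 1.42 Å. The angle N10-C12-C3 of case A goes from 121° at the start to 129° at the transition state and to 121° at the end. The dihedral angle C1-N10-C12-C3 of case A measures -175° in the transition state. Watch one further ring in the drawing. A turn about C2-C7 of case A comes with the motion.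

Case B runs along the same path, with the imidazole in place of the pyrrole. In the flat form of case B N14 lines up with C17, and C16 with C18. The angle between the two ring planes of case B moves from about 65° through 3° at the saddle to about 65°. Its edges meet in the same order. Where N14 of case B passes C17, H19···H17 closes to 1.91 Å in the transition state. On the edge where C16 of case B faces C18, the closest contact at the transition state is C24···Cl22 at 2.88 Å. At the saddle point C20-C15 of case B comes to 1.49 Å; it is 1.47 Å at the start and 1.47 Å at the end. The torsion N14-C20-C15-C18 of case B measures -175° at the transition state. Again a neighbouring ring takes part. C16-C24 of case B turns as well on the way.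

With the geometry in view, turn to the energy. The zero is the first minimum, with gas-phase electronic energy. The calculation gives a barrier of 31.4 kcal/mol for case A and a 21.3 kcal/mol barrier for case B. A single starting conformer stands behind each barrier. Compare the ends of each path next. End minus start of case A comes to 0.4 kcal/mol, and the two count as level. The end minus the start of case B is 0.3 kcal/mol, too little to call one the lower. Now set the tops of the paths side by side. The barrier of case A is 10.1 kcal/mol higher than that of case B. Take that gap as a comparison of whole molecules. These molecules differ in more than the groups beside the axis. Case A holds a methylpiperazine on a methylene link and a fluorophenyl ring on C2, while case B holds an amide whose nitrogen is bonded to a piperidine nitrogen, and its aryl ring on C16 has a chlorine beside C24. Each molecule has one computed transition state here, and more may exist. Treat each number as the cost of the path followed here. The potential stands in for ωB97M-V with def2-TZVPD.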